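How much does it cost to carry a trifluorosilyl group from one end of a three-carbon chain to the other? Look at the step as drawn: `F[Si:3](F)(F)[CH2:7]/[CH:9]=[CH:6]/c1ccco1>>F[Si:3](F)(F)[C@@H:6](c1ccco1)[CH:9]=[CH2:7]`.

As drawn, from left to right, this step is a 1,3-silyl shift of an allylsilane.

Now read the two sides with me. On the left, Si3 carries three fluorines and sits on the methylene carbon C7. C7 is joined to C9, and C9 is double-bonded to C6, which bears the furan ring. On the right, Si3 sits on C6, the furan ring is still on C6, and C7 has become a terminal methylene. What has to change? Si3-C6 forms and Si3-C7 breaks. C7-C9 rises to a double bond, and C9-C6 drops to a single bond.

So you have four bonds to watch. What are your reference points? The optimised minima have Si3-C7 measuring 1.85 Å at the reactant end of the path and Si3-C6 measuring 1.87 Å at the product end of the path. Does the path stop at an intermediate between these two structures? The path runs in one stage. A transition state with a single imaginary frequency of 340i cm-1 stands between the minima.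

How far is silicon from each carbon at that point? The saddle point has Si3-C6 at 2.19 Å and Si3-C7 at 2.24 Å at the transition state. Which of the two bonds has come further? By bond order is meant the Wiberg bond order in the IAO basis, by charge the IAO charge, at B3LYP-D3(BJ)/def2-SVP. Si3-C6 stands at 39% of its change in bond order at the transition state, and Si3-C7 stands at 67% of its change in bond order. At the transition state, Si3-C6 is less advanced than Si3-C7. And the saddle point as a whole? The two forming and breaking bonds have made 53% of their change in bond order on average at the transition state, and the saddle point is central. What about the chain that carries the silicon? The transition state has a C7-C9 bond order of 1.31 at the transition state and a C9-C6 bond order of 1.20.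

Where does the charge sit as silicon travels? Take the methylene end: the calculation has C7 with a charge of -0.58 e at the reactant end of the path, then C7 with a charge of -0.44 e at the transition state. On the furan side stands C6 with a charge of -0.16 e at the reactant end of the path, then C6 with a charge of -0.31 e at the transition state. Silicon itself shows Si3 with a charge of 1.77 e at the reactant end of the path, then Si3 with a charge of 1.78 e at the transition state.

Now back to the price you were asked about. Unless something else is named, an energy here is an electronic energy at ωB97M-V/def2-TZVP on geometries from B3LYP-D3(BJ)/def2-SVP in the gas phase, and a barrier is counted from the minimum at the reactant end of the path. The step costs a barrier in electronic energy above the minimum at the reactant end of the path at ωB97M-V/def2-TZVP//B3LYP-D3(BJ)/def2-SVP in the gas phase that comes to 47.6 kcal/mol. And where does it end? The calculation closes the step with a reaction energy of 6.8 kcal/mol in electronic energy between the minima at the two ends of the path at ωB97M-V/def2-TZVP//B3LYP-D3(BJ)/def2-SVP in the gas phase.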